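Take the groups at the reacting atoms, as you read them in `C/[CH:6]=[CH:8]/[CH-:7][N+:9]#[C:4]c1ccccc1>>C[C@@H:6]1[CH:8]=[CH:7][N:9]=[C:4]1c1ccccc1`: a phenyl ring sits on C4 and a methyl group on C6. As drawn, from left to right, this step is a 1,5-electrocyclisation of a C-vinyl nitrile ylide.

What is the molecule on the left? It is an open chain. C6 carries its methyl group and a double bond to C8, C8 is joined to C7, C7 is joined to N9, and N9 carries the triple bond to the carbon with the phenyl ring. You see two formal charges in this chain, a minus on C7 and a plus on N9. And the molecule on the right? It is a neutral five-membered ring of four carbons and one nitrogen.

Which bond is new? C4-C6 forms, and it closes the ring. Which bond is gone? None breaks. C8-C6 drops to a single bond, and C7-C8 rises to a double bond. The carbon-nitrogen triple bond of the left side is drawn as a double bond on the right. What sits at C6 in the product? You count four different partners there: the methyl group, a hydrogen, C8 and C4, and the product is drawn with one defined configuration at that centre.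

By reaction energy is meant the difference between the reactant and the product, each at its lowest located minimum; all energies are electronic energies in the gas phase; the two levels differ in how the energy is computed, not in the structures: the geometries are those of B3LYP-D3(BJ)/def2-SVP. At M06-2X/def2-TZVP this step's reaction energy is -44.7 kcal/mol; at ωB97M-V/def2-TZVP it is -48.5 kcal/mol: the reaction energy shifts by -3.8 kcal/mol. For this class (145 counted steps), the median shift is -3.9 kcal/mol, with eight of ten between -4.3 kcal/mol and -3.1 kcal/mol; this step is among those counted and lies inside that span. Given a further step of the class, its reaction energy at M06-2X/def2-TZVP less 3.9 kcal/mol stands for the one at ωB97M-V/def2-TZVP, give or take 0.8 kcal/mol (how far that span reaches from its median); the margin is on the shift between the two levels alone, not on how accurate either level is. Worked on this step, -44.7 kcal/mol less 3.9 kcal/mol makes -48.6 kcal/mol; at ωB97M-V/def2-TZVP the calculation gives -48.5 kcal/mol, a gap of 0.1 kcal/mol, inside the margin; the rule aside, 3.8 kcal/mol separates the value at M06-2X/def2-TZVP from the value at ωB97M-V/def2-TZVP.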